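A: Here is the step: `N#CC[C@@H:8]1[CH:6]=[CH:5][O:7]1>>N#CC/[CH:8]=[CH:6]/[CH:5]=[O:7]`. The reactant holds a four-membered ring with one oxygen and three carbons. C8 is the saturated ring carbon: it carries one hydrogen and a methylene that leads on to the cyano group, and it is bonded to O7 and C6. C5 carries one hydrogen and is bonded to O7, and C6 carries one hydrogen too; those two carbons share the double bond.

B: And the other side?

A: An open chain: the cyano group, the methylene, C8 double-bonded to C6, then C5, which ends the chain as an aldehyde carbon double-bonded to O7.

B: Which bonds have to change on the way?

A: O7-C8 breaks. C6-C8 rises to a double bond. O7-C5 rises to a double bond. C5-C6 drops to a single bond. As drawn, from left to right, this step is a four-electron ring opening of a 2H-oxete.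

B: Three things are open, then. How high is the saddle point above the reactant? From which starting point is that height counted? How far does it move when the method changes on the same structures?

A: Energies are given in electronic energy at ωB97M-V/def2-TZVP//B3LYP-D3(BJ)/def2-SVP in the gas phase, unless something else is named, and a barrier is counted from the reactant at its lowest located minimum. The calculation finds a barrier in electronic energy above the reactant at its lowest located minimum at ωB97M-V/def2-TZVP//B3LYP-D3(BJ)/def2-SVP in the gas phase that comes to 28.2 kcal/mol.

B: The path has a minimum of its own at the reactant end. What comes out when the count starts there?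

A: The path has a barrier in electronic energy above the minimum at the reactant end of the path at ωB97M-V/def2-TZVP//B3LYP-D3(BJ)/def2-SVP in the gas phase that comes to 27.7 kcal/mol.

B: Now hold the geometries and change the method. What does each level give?

A: Keeping the structures of the saddle point and of the minima on both sides as B3LYP-D3(BJ)/def2-SVP gave them, the barrier in electronic energy above the reactant at its lowest located minimum in the gas phase is 25.4 kcal/mol at B3LYP-D3(BJ)/def2-SVP, 24.9 kcal/mol at B3LYP-D3(BJ)/6-31G(d), 23.6 kcal/mol at B3LYP-D3(BJ)/def2-TZVP, 30.9 kcal/mol at M06-2X/6-311+G(d,p) and 28.2 kcal/mol at ωB97M-V/def2-TZVP.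

B: Set them against the level that made the geometries, one at a time.

A: Going from B3LYP-D3(BJ)/def2-SVP to B3LYP-D3(BJ)/6-31G(d)//B3LYP-D3(BJ)/def2-SVP, in electronic energy in the gas phase, moves the barrier, counted from the reactant at its lowest located minimum, by 0.5 kcal/mol, which counts as about the same.

B: The next?

A: Going from B3LYP-D3(BJ)/def2-SVP to B3LYP-D3(BJ)/def2-TZVP//B3LYP-D3(BJ)/def2-SVP, in electronic energy in the gas phase, lowers the barrier, counted from the reactant at its lowest located minimum, by 1.8 kcal/mol.

B: And the last?

A: Going from B3LYP-D3(BJ)/def2-SVP to M06-2X/6-311+G(d,p)//B3LYP-D3(BJ)/def2-SVP, in electronic energy in the gas phase, raises the barrier, counted from the reactant at its lowest located minimum, by 5.5 kcal/mol.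

B: Where does the step lead?

A: The step has a reaction energy of -23.7 kcal/mol in electronic energy between the minima at the two ends of the path at ωB97M-V/def2-TZVP//B3LYP-D3(BJ)/def2-SVP in the gas phase. The path shows a reaction energy of -27.8 kcal/mol in electronic energy between the minima at the two ends of the path at B3LYP-D3(BJ)/def2-SVP in the gas phase.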